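`C[BH-:9](C)[N+:5](C(F)F)=[C:4](C)C`

The single change between the two structures is the group on N5: difluoromethyl in `C[BH-:9](C)[N+:5](C(F)F)=[C:4](C)C` and 3-furyl in `C[BH-:9](C)[N+:5](c1ccoc1)=[C:4](C)C`. The difluoromethyl group is one carbon bearing two fluorines and a hydrogen; the 3-furyl group is a five-membered ring of four carbons and one oxygen. Both groups reach N5 through a carbon atom. Everything else is common to the pair: B9 carries two methyl groups and H9, and C4 carries two methyl groups and stands doubly bonded to N5. The difluoromethyl member reacts as drawn in `C[BH-:9](C)[N+:5](C(F)F)=[C:4](C)C>>C[B:9](C)[N:5](C(F)F)[CH:4](C)C`, and the 3-furyl member undergoes the same transfer. H9 passes from B9 to C4, the B9-H9 bond breaks, the H9-C4 bond forms, and C4-N5 drops to a single bond. The formal charges on B9 and N5 disappear in the products `C[B:9](C)[N:5]([CH:4](C)C)C(F)F` and `C[B:9](C)[N:5](c1ccoc1)[CH:4](C)C`. N5 neither gives up H9 nor receives it, but it is bonded to both atoms that do. The varied group therefore sits next to the atoms that lose and gain a bond.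

Does this group alter the height of the barrier for the transfer? Here the level is ωB97M-V/def2-TZVP//B3LYP-D3(BJ)/def2-SVP in the gas phase, energies are told in electronic energy and a barrier is measured from the reactant at its lowest located minimum, save where something else is named. In the calculation, going from the difluoromethyl member to the 3-furyl member raises the barrier in electronic energy above the reactant at its lowest located minimum at ωB97M-V/def2-TZVP//B3LYP-D3(BJ)/def2-SVP in the gas phase by 4.0 kcal/mol, from 21.4 kcal/mol to 25.4 kcal/mol.

Next comes the transition state of each member. The bond orders are of Wiberg's kind, in the IAO basis, at B3LYP-D3(BJ)/def2-SVP. Where on the path does the saddle point lie? The transition state is early in both members. The atom N5 is doubly bonded to C4, and the new bond at C4 is H9-C4, so that bond comes up for inspection; then comes B9-H9, at the other neighbour of N5. How far has each one come, and how evenly do the two change? The two members are about the same in the mean share of their change in bond order that the two forming and breaking bonds have made, the share of its change in bond order that H9-C4 has made, the share of its change in bond order that B9-H9 has made and the synchronicity, all at the transition state.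

Where does the step end for each member? Between the computed ends of the step, the reaction energy in electronic energy between the reactant and the product, each at its lowest located minimum at ωB97M-V/def2-TZVP//B3LYP-D3(BJ)/def2-SVP in the gas phase for the difluoromethyl member, -36.4 kcal/mol, is lower than that for the 3-furyl member, -32.8 kcal/mol. One question remains: how far does the effect on the barrier hang on the level of theory? The barrier in electronic energy above the reactant at its lowest located minimum at B3LYP-D3(BJ)/def2-SVP in the gas phase for the difluoromethyl member, 20.7 kcal/mol, is lower than that for the 3-furyl member, 24.2 kcal/mol.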